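`COC(=O)[CH:7]=[N+:2]=[N-:4].CS[CH:1]=[CH2:5]`

The bonds to make are C7-C1 and N4-C5, and the whole job is written out in `COC(=O)[CH:7]=[N+:2]=[N-:4].CS[CH:1]=[CH2:5]>>COC(=O)[C@@H:7]1[N:2]=[N:4][CH2:5][C@H:1]1SC`. Nothing on the drawing breaks outright. C7-N2 drops to a single bond, and C1-C5 drops to a single bond. N2-N4 is drawn as a double bond on both sides of the arrow. As drawn, from left to right, this step is a 1,3-dipolar cycloaddition of a diazo compound to an alkene.

Take the partners one at a time. The diazo compound `COC(=O)[CH:7]=[N+:2]=[N-:4]` is methyl diazoacetate. Its reacting chain runs C7, N2, N4, with a formal plus charge on N2 and a formal minus charge on N4. C7 carries one hydrogen and the methyl ester group, attached through the carbonyl carbon of the ester. The alkene `[CH2:5]=[CH:1]SC` is methyl vinyl sulfide. Its double bond joins C1 and C5. C1 carries one hydrogen and a methylthio group, attached through sulfur. C5 is a methylene end with two hydrogens.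

Follow the labels and the connections are plain. The carbon end of the diazo chain, C7, joins the alkene carbon that bears sulfur, C1. The terminal nitrogen, N4, joins the methylene end, C5. The product `COC(=O)[C@@H:7]1[N:2]=[N:4][CH2:5][C@H:1]1SC` is a five-membered ring that runs C7, N2, N4, C5, C1 and back to C7. The formal charges on N2 and N4 are gone in that ring, and neither nitrogen bears a hydrogen. The ester group stays on C7 and the methylthio group stays on C1, and these two ring carbons are now direct neighbours, each with its one hydrogen. C5 keeps its two hydrogens and lies between N4 and C1. The carbonyl group, the ester oxygens and the sulfur are drawn the same on both sides of the arrow. C7 and C1 are both stereocentres in the product, which is drawn with a defined configuration at each. At the saddle point the reacting atoms form a ring of five atoms, and the ester carbonyl group is s-trans to the C7-N2 bond.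

A bond's progress is the share made of its change in Wiberg bond order from end to end of the path; the energies, electronic, in the gas phase, at B3LYP-D3(BJ)/def2-SVP, count from the complex of the two partners. This step's barrier is 23.1 kcal/mol and its reaction energy -16.9 kcal/mol. The saddle point has C7-C1 at 2.25 Å (bond order 0.35) and N4-C5 at 2.12 Å (bond order 0.39). At the saddle point the two forming bonds have come 38% of their way on the mean; its class, 657 steps computed alike, has a median of 34%, with eight of ten from 27% to 39%: this step lies at the upper edge of that span, within a point of its end. Cut in two at their median reaction energy, -23.3 kcal/mol, these steps part so: the more downhill half has its saddle points at a median of 32%, the other half at 37%: in this class the bonds have come less far at the saddle points of the more downhill steps; this step is of the less downhill half. Taken class by class, 87 classes computed alike: the classes' saddle points lie at a median of 27% in the third with the most downhill median reaction energies (-107.9 kcal/mol to -31.5 kcal/mol), 39% in the middle third, 51% in the third at the uphill end (-9.5 kcal/mol to +39.7 kcal/mol); this step's class, at -23.3 kcal/mol, belongs to the middle third; for related steps textbooks know this direction, the more downhill the earlier the saddle point, as the Hammond postulate. In this step's class the bonds have come within 7 points of the class's median in eight of ten or more of the steps: so much to allow for on a next step of the class; less far the more downhill that next step is. For steps of this kind the more reliable ωB97M-V/def2-TZVP puts the reaction energy about 8 kcal/mol lower than B3LYP-D3(BJ)/def2-SVP does, which would make it about -25 kcal/mol for this step. At ωB97M-V/def2-TZVP the median reaction energy for this step's class would be about -31 kcal/mol in place of -23.3 kcal/mol.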